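`c1ccc(-[c:7]2[n:3][n:6][n:9](-c3cccnc3)[n:5]2)cc1`

The question is which bonds of the ring change in this step and which molecules stand on each side of it.

A phenyl group sits on C7 and a pyridine ring, joined through one of its carbons, sits on N9 in the reaction as drawn: `c1ccc(-[c:7]2[n:3][n:6][n:9](-c3cccnc3)[n:5]2)cc1>>c1ccc([C:7]#[N+:5][N-:9]c2cccnc2)cc1.[N:3]#[N:6]`. As drawn, from left to right, this step is a loss of dinitrogen from a 2-substituted tetrazole to a nitrile imine.

The one molecule on the left, `c1ccc(-[c:7]2[n:3][n:6][n:9](-c3cccnc3)[n:5]2)cc1`, holds a ring of five atoms, one carbon and four nitrogens, and it carries two substituents, each a ring of six atoms. C7 is the ring carbon. N3 and N6 are two ring nitrogens that carry no substituent, and they stand next to each other between C7 and N9. N5 is the fourth ring nitrogen, and it carries no substituent either. Two bonds break: C7-N3 and N9-N6. Cutting them opens the ring and separates the pair N3 and N6 from the other three ring atoms. No new bond joins two atoms that were apart in the reactant.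

Two molecules stand on the right. One is `[N:3]#[N:6]`, dinitrogen, with N3-N6 drawn as a triple bond. The other, `[C:7](#[N+:5][N-:9]c1cccnc1)c1ccccc1`, has an open chain of C7, N5 and N9, with the phenyl group at one end and the pyridine ring at the other. C7-N5 is drawn as a triple bond in it. N5 bears a formal positive charge and N9 a formal negative charge, where the reactant is drawn with no formal charges.

The geometries, the harmonic frequencies and the energies all come from one level, B3LYP-D3(BJ)/def2-SVP in the gas phase; the class is one in which one molecule becomes two; for both reaction energies the reactant side's energy is taken off the product side's: a difference between the separate, relaxed molecules of the two sides; free energies are for ideal gases at 298.15 K, each species at 1 atm. In electronic energy the reaction energy is 19.9 kcal/mol, in free energy 2.9 kcal/mol: this step's correction comes to -17.0 kcal/mol. By itself the entropy term is -13.8 kcal/mol: each of the two products has translation and rotation of its own, where the one reactant had a single share; the rest of the correction, -3.2 kcal/mol, is zero-point energy and thermal enthalpy. Over 8,144 computed steps of every class in which one molecule becomes two (up to 24 non-hydrogen atoms), the corrections have their median at -15.1 kcal/mol; -17.1 kcal/mol to -13.3 kcal/mol holds four in five; where no class is known, take 15.1 kcal/mol off the electronic reaction energy and keep a margin of 2.0 kcal/mol. That margin comes from the steps counted, most of which lose a small molecule, and does not hold for every class: many steps that split a molecule take off about 18 kcal/mol. Among 274 counted steps of this class the median correction is -16.5 kcal/mol; -17.2 kcal/mol to -15.7 kcal/mol holds four in five; this step lies inside that range. To estimate the reaction energy in free energy of a further step of this class, take 16.5 kcal/mol off its electronic reaction energy and allow 0.8 kcal/mol, as far as that range reaches from the median; a margin here is on the correction alone, not on the reaction energy's own accuracy. On this step, by the count of molecules alone, 19.9 kcal/mol less 15.1 kcal/mol gives 4.8 kcal/mol, 1.9 kcal/mol from the computed 2.9 kcal/mol: inside the count's margin of 2.0 kcal/mol. With the class's median instead, 19.9 kcal/mol less 16.5 kcal/mol makes 3.4 kcal/mol, 0.5 kcal/mol away from the computed 2.9 kcal/mol, inside the class's margin of 0.8 kcal/mol; of the two the class's rule lands nearer.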